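`CO[C:9]1=[CH:7][CH:5]=[CH:4][C@@H:1]1[SiH3:6]>>CO[C:9]1([SiH3:6])[CH:7]=[CH:5][CH:4]=[CH:1]1`

`CC(=O)O[C:9]1=[CH:7][CH:5]=[CH:4][C@@H:1]1[SiH3:6]>>CC(=O)O[C:9]1([SiH3:6])[CH:7]=[CH:5][CH:4]=[CH:1]1`

The pair shown is made of two reactions of a single class: from left to right as drawn, a [1,5]-sigmatropic shift of a silyl group around a cyclopentadiene ring each time.

The single change between the two structures is the group on C9: the methoxy member has a methoxy group there, the acetoxy member an acetoxy group, each bound to the ring through its oxygen. The rest of the drawing is common to both members, and the account of the bonds goes for both at once. On the left-hand side stands a cyclopentadiene ring with the silyl group on C1, a ring carbon that also bears a hydrogen and is bonded to C9. On the right-hand side stands an isomer with the silyl group on C9, and C1 keeps its hydrogen as a doubly bonded ring carbon. The right-hand side has the Si6-C9 bond, which the left-hand side lacks, and the Si6-C1 bond is gone. In the ring, C1-C4 rises to a double bond, C7-C5 rises to a double bond, C9-C7 drops to a single bond, and C5-C4 drops to a single bond. The changed group sits on C9, an atom whose bonds change, on each side: on the left-hand side C9 is a doubly bonded ring carbon next to the silyl-bearing C1, and on the right-hand side C9 bears the silyl group as well.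

Reactants and products keep the structures optimised at B3LYP-D3(BJ)/def2-SVP, at whichever level their energy is computed; only the level changes; the reaction energies stay electronic and in the gas phase; lower means further towards the negative; at 1.0 kcal/mol or less apart, two reaction energies are too close to call; either member's reaction energy is a difference between the reactant and the product, each at its lowest located minimum: right-hand side less left-hand side.

At B3LYP/def2-SVP the methoxy member shows a reaction energy of 15.9 kcal/mol, the acetoxy member one of 8.2 kcal/mol; the difference comes to 7.7 kcal/mol, and the lower value belongs to the acetoxy member.

The methoxy member has a reaction energy of 14.8 kcal/mol at B3LYP-D3(BJ)/def2-SVP, the acetoxy member one of 7.6 kcal/mol: a difference of 7.2 kcal/mol, and the acetoxy member lies lower.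

The difference, the acetoxy member's reaction energy less the methoxy member's, is itself a reaction energy: that of a formal exchange, the acetoxy member's reaction run forwards and the methoxy member's run backwards.

The shifts from B3LYP/def2-SVP to B3LYP-D3(BJ)/def2-SVP are -1.1 kcal/mol (the methoxy member) and -0.6 kcal/mol (the acetoxy member); the difference between the two changes by 0.5 kcal/mol, from -7.7 kcal/mol to -7.2 kcal/mol.

Within the class (132 counted pairs from 107 reactions), the median sizes are 1.1 kcal/mol for the shift of a reaction energy and 0.5 kcal/mol for the change of a difference; in eight pairs out of ten the change stays at 0.9 kcal/mol or less; of 94 pairs with a lower member at B3LYP/def2-SVP, that member is still the lower at B3LYP-D3(BJ)/def2-SVP in 90, the other one in none, and the call is too close in 4; that count includes this pair.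

On a further pair from this class, no correction is applied: the difference at B3LYP/def2-SVP is taken over at B3LYP-D3(BJ)/def2-SVP, and eight times out of ten that misses by 0.9 kcal/mol or less; the lower member stays the lower in 90 of 94 pairs that can be ranked; one reaction energy alone shifts by 1.1 kcal/mol in the median, at least double the 0.5 kcal/mol of a difference; the counts compare one setting with the other and give no verdict on either level.

Held against that rule, this pair's difference changes by 0.5 kcal/mol, within the rule's 0.9 kcal/mol; at B3LYP/def2-SVP as at B3LYP-D3(BJ)/def2-SVP, the lower reaction energy belongs to the acetoxy member.

How often such an estimate holds was counted on some computed cases of the class; for further cases it may hold less often.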